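Student: Which bonds have to be made and broken in `COC(=O)C[N-:2]/[N+:5](C)=[N:8]/C.CC(=O)[C:3]#[CH:9]>>COC(=O)C[N:2]1[N:5](C)[N:8](C)[CH:9]=[C:3]1C(C)=O`?

Tutor: Two bonds have to be made, N8-C9 and N2-C3. As drawn, from left to right, this step is a 1,3-dipolar cycloaddition of an azimine to an alkyne. Nothing has to be broken outright: every atom keeps the partners it starts with. The molecule on the left is an open chain of three nitrogens, with N5 in the middle and N2 and N8 at its ends. N2 carries the formal negative charge, N5 the formal positive charge, and N5 is joined to N8 by a double bond. N2 also bears a methylene group that leads on to a methyl ester, while N5 and N8 each bear one methyl group. The molecule on the right is a terminal alkyne: C9 carries the hydrogen, C3 carries an acetyl group, and a triple bond joins the two carbons. N8-N5 drops to a single bond, and C9-C3 is drawn double in the product. The formal charges on N2 and N5 are gone from the drawing of the product. That product is a ring of five atoms: the three nitrogens in a row, closed by C9 and C3.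

The geometries are those optimised in the gas phase, and a solvent model enters by single-point energies on them; one level serves throughout, B3LYP-D3(BJ)/def2-SVP, and the energies are electronic; every barrier is taken from the separated molecules. This step has a barrier of 4.2 kcal/mol in the gas phase and one of 5.2 kcal/mol in a conductor-like polarizable continuum model of acetonitrile; that makes a shift of +1.0 kcal/mol. In the class as counted, 406 steps, the barrier shifts by a median of +3.6 kcal/mol, in eight of ten steps by +1.4 kcal/mol to +5.9 kcal/mol; this step, itself counted, lies below that span. Where a further step of this class comes in, to get the barrier in the conductor-like model of acetonitrile, add 3.6 kcal/mol to the one in the gas phase; the margin that goes with the estimate is 2.3 kcal/mol, the farthest that the span runs from its median; the margin tells how well the one medium's barrier can stand in for the other's, nothing on the continuum model's accuracy; more than half of the median shift is margin here (2.3 kcal/mol of 3.6 kcal/mol): the direction carries to a further step, the size much less so. With this step's own numbers the rule reads 4.2 kcal/mol plus 3.6 kcal/mol, or 7.8 kcal/mol; the calculation in the conductor-like model of acetonitrile gives 5.2 kcal/mol, a distance of 2.6 kcal/mol, outside the margin; with nothing added the gap would be 1.0 kcal/mol: on this step the rule does worse than leaving the barrier as it is. B3LYP-D3(BJ)/def2-SVP puts this step's gas-phase barrier too low: on the same geometries ωB97M-V/def2-TZVP gives 11.4 kcal/mol.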